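`CC/[N:1]=[CH:9]/[CH:3]=[N+:6]=[N-:4]`

An ethyl group sits on the imine nitrogen N1. The imine carbon C9 carries one hydrogen and is joined directly to C3, which carries one hydrogen and the diazo group, with N6 in the middle of that group and N4 at its end. The step as drawn is `CC/[N:1]=[CH:9]/[CH:3]=[N+:6]=[N-:4]>>CC[n:1]1[cH:9][cH:3][n:6][n:4]1`. As drawn, from left to right, this step is a ring closure of an alpha-diazoimine to a 1,2,3-triazole. The new bond N1-N4 forms between the two ends of the chain, and no bond breaks. The product ring holds five atoms, three of them nitrogen and two carbon, and the ethyl group stays on one of the nitrogens.

From these structures the forecaster reasoned that the lone pair on N1 should attack N4 as the chain bends. The forecaster assumed that turning about C9-C3 would cost only a small penalty. The forecaster thought the nitrogen lone pair a good donor and judged the closure to be easy. The forecaster also reasoned that the closure should release a great deal of energy, since a high-energy diazo group would become part of the ring with one extra sigma bond and no fragment lost.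

Now for the climb. Barriers are counted from the reactant at its lowest located minimum; unless something else is named they are given in electronic energy, in the gas phase, at ωB97M-V/def2-TZVP//B3LYP-D3(BJ)/def2-SVP. For this closure the calculation gives a 9.6 kcal/mol barrier in electronic energy above the reactant at its lowest located minimum at ωB97M-V/def2-TZVP//B3LYP-D3(BJ)/def2-SVP in the gas phase. The blind forecast of 12.0 kcal/mol for the barrier in electronic energy above the reactant at its lowest located minimum at ωB97M-V/def2-TZVP//B3LYP-D3(BJ)/def2-SVP in the gas phase lies 2.4 kcal/mol over the calculated value.

That figure is the bare electronic one, and the other kinds of energy come next in turn. Next in line is a 9.6 kcal/mol barrier in electronic energy with zero-point energy above the reactant at its lowest located minimum at ωB97M-V/def2-TZVP//B3LYP-D3(BJ)/def2-SVP in the gas phase. Enthalpy comes after it, as a 9.0 kcal/mol barrier in enthalpy above the reactant at its lowest located minimum at ωB97M-V/def2-TZVP//B3LYP-D3(BJ)/def2-SVP in the gas phase. What enters a rate is the cost of taking the reactant up to the saddle point once temperature and molecular motion are counted. This free energy of activation comes out as a 10.2 kcal/mol barrier in free energy (harmonic, 1 atm) above the reactant at its lowest located minimum at ωB97M-V/def2-TZVP//B3LYP-D3(BJ)/def2-SVP in the gas phase. The treatment of the soft vibrations brings a 10.3 kcal/mol barrier in free energy (low modes after Grimme, 1 atm) above the reactant at its lowest located minimum at ωB97M-V/def2-TZVP//B3LYP-D3(BJ)/def2-SVP in the gas phase. The standard state is the last thing to vary here, and it leaves a 10.3 kcal/mol barrier in free energy (low modes after Grimme, 1 M) above the reactant at its lowest located minimum at ωB97M-V/def2-TZVP//B3LYP-D3(BJ)/def2-SVP in the gas phase. Going from electronic energy to free energy (low modes after Grimme, 1 atm) at B3LYP-D3(BJ)/def2-SVP in the gas phase moves the barrier, counted from the reactant at its lowest located minimum, by 0.7 kcal/mol, which counts as about the same.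

The count has a second starting point, and from there the calculation shows a 9.6 kcal/mol barrier in electronic energy above the minimum at the reactant end of the path at ωB97M-V/def2-TZVP//B3LYP-D3(BJ)/def2-SVP in the gas phase.

Where does the step lead? The closure has a reaction energy in electronic energy between the minima at the two ends of the path at ωB97M-V/def2-TZVP//B3LYP-D3(BJ)/def2-SVP in the gas phase that comes to -26.9 kcal/mol. The same closure shows a reaction energy in electronic energy between the separate, relaxed molecules of the two sides at ωB97M-V/def2-TZVP//B3LYP-D3(BJ)/def2-SVP in the gas phase that comes to -26.9 kcal/mol. Its path also carries a reaction energy in electronic energy between the minima at the two ends of the path at B3LYP-D3(BJ)/def2-SVP in the gas phase that comes to -22.7 kcal/mol. The blind forecast of -35.0 kcal/mol for the reaction energy in electronic energy between the separate, relaxed molecules of the two sides at ωB97M-V/def2-TZVP//B3LYP-D3(BJ)/def2-SVP in the gas phase lies 8.1 kcal/mol under the calculated value.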